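In the step `C[SiH:3](C)[C:7](c1ccccc1)=[O:5]>>C[SiH:3](C)[O:5][C:7]c1ccccc1`, Si3 carries two methyl groups and a hydrogen, and C7 carries a phenyl ring and a double bond to O5. On the product side, Si3 keeps those three groups and sits on O5, while C7 is left with two neighbours, O5 and the phenyl ring. The Si3-O5 bond forms, the Si3-C7 bond breaks, and C7-O5 drops to a single bond. As drawn, from left to right, this step is a 1,2-shift of silicon from carbon to oxygen in an acylsilane.

The forecaster reasoned that the very strong silicon-oxygen bond would drive the shift. That gain should be paid for by the lost carbonyl double bond and by a carbene carbon at C7. Donation from the oxygen lone pair and conjugation with the phenyl ring should soften this penalty. The forecaster concluded that the penalty would outweigh the gain and that the product would lie above the reactant. For the saddle point the forecaster pictured a tight three-membered arrangement with silicon bridging C7 and O5. Silicon was thought to tolerate such bridging well. The phenyl ring should also stabilise the developing electron-poor centre at C7 in the transition state. The forecaster expected a barrier above the reaction energy because the migration would have to break part of the carbonyl pi bond before the silicon-oxygen bond was well formed.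

A height for the saddle point needs a convention. Unless something else is named, an energy here is an electronic energy at ωB97M-V/def2-TZVP on geometries from B3LYP-D3(BJ)/def2-SVP in the gas phase and a barrier is counted from the reactant at its lowest located minimum. The calculation arrives at a 29.0 kcal/mol barrier at ωB97M-V/def2-TZVP//B3LYP-D3(BJ)/def2-SVP in the gas phase, in electronic energy, above the reactant at its lowest located minimum. The blind forecast of 31.0 kcal/mol for the barrier in electronic energy above the reactant at its lowest located minimum at ωB97M-V/def2-TZVP//B3LYP-D3(BJ)/def2-SVP in the gas phase turned out 2.0 kcal/mol too high, which counts as a hit.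

With zero-point energy the figure becomes a 28.0 kcal/mol barrier at ωB97M-V/def2-TZVP//B3LYP-D3(BJ)/def2-SVP in the gas phase, in electronic energy with zero-point energy, above the reactant at its lowest located minimum. The enthalpy scale gives a 27.7 kcal/mol barrier at ωB97M-V/def2-TZVP//B3LYP-D3(BJ)/def2-SVP in the gas phase, in enthalpy, above the reactant at its lowest located minimum. The harmonic free energy comes to a 28.9 kcal/mol barrier at ωB97M-V/def2-TZVP//B3LYP-D3(BJ)/def2-SVP in the gas phase, in free energy (harmonic, 1 atm), above the reactant at its lowest located minimum. Treating the low modes after Grimme yields a 28.6 kcal/mol barrier at ωB97M-V/def2-TZVP//B3LYP-D3(BJ)/def2-SVP in the gas phase, in free energy (low modes after Grimme, 1 atm), above the reactant at its lowest located minimum. The standard state of a free energy names the reference condition of each species, a fixed pressure for a gas and a fixed concentration for a dissolved species. The concentration-based state gives a 28.9 kcal/mol barrier at ωB97M-V/def2-TZVP//B3LYP-D3(BJ)/def2-SVP in the gas phase, in free energy (harmonic, 1 M), above the reactant at its lowest located minimum. With the low modes after Grimme it gives a 28.6 kcal/mol barrier at ωB97M-V/def2-TZVP//B3LYP-D3(BJ)/def2-SVP in the gas phase, in free energy (low modes after Grimme, 1 M), above the reactant at its lowest located minimum.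

The geometries can also stay fixed while the functional and basis set change. The barrier in electronic energy above the reactant at its lowest located minimum in the gas phase, always with the saddle point and the minima on both sides as optimised at B3LYP-D3(BJ)/def2-SVP, comes to 36.0 kcal/mol at B3LYP-D3(BJ)/def2-SVP, 32.0 kcal/mol at B3LYP/6-31G(d), 33.3 kcal/mol at M06-2X/6-311+G(d,p), 31.3 kcal/mol at M06-2X/6-31G(d) and 29.0 kcal/mol at ωB97M-V/def2-TZVP. The geometry's own level serves as the reference for three shifts. With B3LYP-D3(BJ)/def2-SVP as the reference, B3LYP/6-31G(d)//B3LYP-D3(BJ)/def2-SVP gives a barrier, counted from the reactant at its lowest located minimum, that is 4.0 kcal/mol lower, in electronic energy in the gas phase. Likewise, with B3LYP-D3(BJ)/def2-SVP as the reference, M06-2X/6-311+G(d,p)//B3LYP-D3(BJ)/def2-SVP gives a barrier, counted from the reactant at its lowest located minimum, that is 2.7 kcal/mol lower, in electronic energy in the gas phase. In the same way, with B3LYP-D3(BJ)/def2-SVP as the reference, M06-2X/6-31G(d)//B3LYP-D3(BJ)/def2-SVP gives a barrier, counted from the reactant at its lowest located minimum, that is 4.7 kcal/mol lower, in electronic energy in the gas phase.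

The step ends at the product. The step has a reaction energy of 24.1 kcal/mol at ωB97M-V/def2-TZVP//B3LYP-D3(BJ)/def2-SVP in the gas phase, in electronic energy, between the minima at the two ends of the path. It shows a reaction energy of 30.7 kcal/mol at B3LYP-D3(BJ)/def2-SVP in the gas phase, in electronic energy, between the minima at the two ends of the path. The calculation also has a reaction energy of 24.1 kcal/mol at ωB97M-V/def2-TZVP//B3LYP-D3(BJ)/def2-SVP in the gas phase, in electronic energy, between the reactant and the product, each at its lowest located minimum. The blind forecast of 18.0 kcal/mol for the reaction energy in electronic energy between the reactant and the product, each at its lowest located minimum at ωB97M-V/def2-TZVP//B3LYP-D3(BJ)/def2-SVP in the gas phase turned out 6.1 kcal/mol too low.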